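In `C/[CH:3]=[CH:6]/[CH-:1][N+:2](c1cccc(C(F)(F)F)c1)=[CH2:9]>>C[C@H:3]1[CH2:9][N:2](c2cccc(C(F)(F)F)c2)[CH:1]=[CH:6]1`, C3 carries a methyl group and C9 is a methylene end. N2, with a formal plus charge, stands between C9 and C1, and C1 has a formal minus charge. N2 also carries a phenyl ring with a trifluoromethyl group in the meta position.

What must change to get from the left side to the right? C9-C3 forms and closes a ring of five atoms: C3, C9, N2, C1 and C6. C1-C6 rises to a double bond. N2-C9 drops to a single bond. C6-C3 drops to a single bond. Both formal charges are gone in the product. The step drawn here, read from left to right, is a 1,5-electrocyclisation of a C-vinyl azomethine ylide.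

Where do the structures come from? The saddle point and the minima on both sides were optimised at B3LYP-D3(BJ)/def2-SVP, and each other level here is a single point on those geometries.

How high is the barrier to this ring closure, and what number does each level give for it? The setting, unless another is named: electronic energy, B3LYP-D3(BJ)/def2-SVP, the gas phase, with a barrier measured from the reactant at its lowest located minimum. The barrier in electronic energy above the reactant at its lowest located minimum in the gas phase, always with the saddle point and the minima on both sides as optimised at B3LYP-D3(BJ)/def2-SVP, comes to 8.9 kcal/mol at B3LYP-D3(BJ)/def2-SVP, 9.7 kcal/mol at B3LYP/6-31G(d), 9.4 kcal/mol at B3LYP-D3(BJ)/def2-TZVP, 9.1 kcal/mol at M06-2X/def2-TZVP, 8.0 kcal/mol at PBE0-D3(BJ)/def2-SVP and 8.3 kcal/mol at ωB97X-D/6-311+G(d,p).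

What energy separates the two ends of the step? The ring closure comes with a -43.1 kcal/mol reaction energy at B3LYP-D3(BJ)/def2-SVP in the gas phase, in electronic energy, between the reactant and the product, each at its lowest located minimum. Beside it stand a -42.1 kcal/mol reaction energy at B3LYP/6-31G(d)//B3LYP-D3(BJ)/def2-SVP in the gas phase, in electronic energy, between the reactant and the product, each at its lowest located minimum and a -40.4 kcal/mol reaction energy at B3LYP-D3(BJ)/def2-TZVP//B3LYP-D3(BJ)/def2-SVP in the gas phase, in electronic energy, between the reactant and the product, each at its lowest located minimum. The sequence goes on with a -46.9 kcal/mol reaction energy at M06-2X/def2-TZVP//B3LYP-D3(BJ)/def2-SVP in the gas phase, in electronic energy, between the reactant and the product, each at its lowest located minimum and a -49.1 kcal/mol reaction energy at PBE0-D3(BJ)/def2-SVP//B3LYP-D3(BJ)/def2-SVP in the gas phase, in electronic energy, between the reactant and the product, each at its lowest located minimum. The sixth entry is a -49.3 kcal/mol reaction energy at ωB97X-D/6-311+G(d,p)//B3LYP-D3(BJ)/def2-SVP in the gas phase, in electronic energy, between the reactant and the product, each at its lowest located minimum.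

How far does each single point stand from the barrier at the geometry's own level? Take them in the sequence used above, one functional after another. Going from B3LYP-D3(BJ)/def2-SVP to B3LYP/6-31G(d)//B3LYP-D3(BJ)/def2-SVP, in electronic energy in the gas phase, moves the barrier, counted from the reactant at its lowest located minimum, by 0.8 kcal/mol: the two values count as about the same. Next, going from B3LYP-D3(BJ)/def2-SVP to B3LYP-D3(BJ)/def2-TZVP//B3LYP-D3(BJ)/def2-SVP, in electronic energy in the gas phase, moves the barrier, counted from the reactant at its lowest located minimum, by 0.5 kcal/mol: the two values count as about the same. Then, going from B3LYP-D3(BJ)/def2-SVP to M06-2X/def2-TZVP//B3LYP-D3(BJ)/def2-SVP, in electronic energy in the gas phase, moves the barrier, counted from the reactant at its lowest located minimum, by 0.2 kcal/mol: the two values count as about the same. After that, going from B3LYP-D3(BJ)/def2-SVP to PBE0-D3(BJ)/def2-SVP//B3LYP-D3(BJ)/def2-SVP, in electronic energy in the gas phase, moves the barrier, counted from the reactant at its lowest located minimum, by 0.9 kcal/mol: the two values count as about the same. Finally, going from B3LYP-D3(BJ)/def2-SVP to ωB97X-D/6-311+G(d,p)//B3LYP-D3(BJ)/def2-SVP, in electronic energy in the gas phase, moves the barrier, counted from the reactant at its lowest located minimum, by 0.6 kcal/mol: the two values count as about the same.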